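Start with what sits around the reacting atoms in `C=[C:4](O)[C:9](C)(C)[C-:1]=[NH2+:8]`. C9 is a quaternary carbon carrying two methyl groups. On one side it is bonded to C4, the carbon of an enol unit that bears a hydroxyl group and a terminal methylene. On the other side it is bonded to C1, which is drawn with a negative formal charge and a double bond to N8; N8 carries two hydrogens and the positive formal charge. C1 has only these two neighbours.

In the product `C=[C:4](O)[C:1]([NH2:8])=[C:9](C)C` the enol carbon has changed its place. C4-C9 breaks and C1-C4 forms, so the whole enol unit moves from C9 to the neighbouring C1. As drawn, C1-N8 drops to a single bond, leaving a plain amino group, and C1-C9 rises to a double bond, so the two methyl groups end up on an alkene carbon. Both formal charges are gone.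

At the saddle point C1, C4 and C9 form a three-membered ring of reacting atoms, and C1-N8 changes outside it.

The saddle point and the minima on both sides were optimised at B3LYP-D3(BJ)/def2-SVP; every other level is a single point on those structures. How high is the climb for this shift of a carbon group? How does the number differ when another level is applied? What does the dispersion term do to it?

The convention comes before any energy: the level is B3LYP-D3(BJ)/def2-SVP in the gas phase and the energies are given in electronic energy, unless something else is named; a barrier is counted from the minimum at the reactant end of the path.

Begin with the dispersion term: at B3LYP-D3(BJ)/def2-SVP, in electronic energy, the D3(BJ) dispersion term moves the barrier, counted from the minimum at the reactant end of the path, by 0.8 kcal/mol, which counts as about the same. Next comes a change of level: going from B3LYP-D3(BJ)/def2-SVP to M06-2X/def2-TZVP//B3LYP-D3(BJ)/def2-SVP, in electronic energy in the gas phase, raises the barrier, counted from the minimum at the reactant end of the path, by 1.8 kcal/mol. For the remaining level, going from B3LYP-D3(BJ)/def2-SVP to ωB97M-V/def2-TZVP//B3LYP-D3(BJ)/def2-SVP, in electronic energy in the gas phase, raises the barrier, counted from the minimum at the reactant end of the path, by 3.9 kcal/mol.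

Now the barriers themselves, in one line: the barrier in electronic energy above the minimum at the reactant end of the path in the gas phase, always with the saddle point and the minima on both sides as optimised at B3LYP-D3(BJ)/def2-SVP, comes to 34.5 kcal/mol at B3LYP-D3(BJ)/def2-SVP, 33.7 kcal/mol at B3LYP/def2-SVP, 36.4 kcal/mol at M06-2X/def2-TZVP and 38.5 kcal/mol at ωB97M-V/def2-TZVP.

What of the energy balance between the two ends of the path? At the geometry's own level the calculation finds a reaction energy of -35.5 kcal/mol in electronic energy between the minima at the two ends of the path at B3LYP-D3(BJ)/def2-SVP in the gas phase. With the dispersion term left out, the result is a reaction energy of -36.4 kcal/mol in electronic energy between the minima at the two ends of the path at B3LYP/def2-SVP//B3LYP-D3(BJ)/def2-SVP in the gas phase. The third level in the series yields a reaction energy of -34.0 kcal/mol in electronic energy between the minima at the two ends of the path at M06-2X/def2-TZVP//B3LYP-D3(BJ)/def2-SVP in the gas phase. The fourth level returns a reaction energy of -31.9 kcal/mol in electronic energy between the minima at the two ends of the path at ωB97M-V/def2-TZVP//B3LYP-D3(BJ)/def2-SVP in the gas phase.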